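The bonds to be made and broken can be read off `Brc1ccc(C[C:9]#[CH:5])cc1.C[S:3][OH:2]>>C[S@:3](/[CH:5]=[CH:9]/Cc1ccc(Br)cc1)=[O:2]`. As drawn, from left to right, this step is a syn addition of a sulfenic acid to an alkyne over five centres, giving the vinyl sulfoxide. C9-H2 and C5-S3 are the two bonds to make, and O2-H2 is the one to break. Two molecules stand on the left. The first is a terminal alkyne with a para-bromobenzyl group: C5 is the end carbon and carries a hydrogen of its own, and C9 is the inner alkyne carbon, bearing the benzyl methylene. The second is the sulfenic acid, a small molecule with a methyl group on S3 and the hydrogen H2 on O2. One molecule stands on the right, the vinyl sulfoxide, which holds every heavy atom of both partners. In it, the former H2 is bonded to C9, and O2 carries no hydrogen. S3 is bonded to C5, which links the sulfur to the chain. C9-C5, a triple bond in the alkyne, is a double bond in the product. S3 and O2, joined by a single bond in the acid, are drawn with a double bond in the sulfoxide. Across the new alkene, S3 and H2 are drawn on the same side, with the benzyl group opposite S3. The sulfur of the product is a stereocentre, drawn with one defined configuration. For both reaction energies the reactant side's energy is taken off the product side's: a difference between the separate, relaxed molecules of the two sides; in this class two molecules become one; the level is B3LYP-D3(BJ)/def2-SVP in the gas phase, for geometries and harmonic frequencies too. This step's reaction energy: -27.5 kcal/mol in electronic energy, -24.7 kcal/mol with zero-point energy; the correction is +2.8 kcal/mol. The correction is a change in zero-point energy, the energy that every vibration keeps even at absolute zero: two molecules end as one, so free motion has turned into further vibrations, and the product side holds more zero-point energy. Whatever the class, over 22,029 computed steps in which two molecules become one, the largest with 28 non-hydrogen atoms, the corrections have their median at +4.5 kcal/mol; +3.4 kcal/mol to +5.6 kcal/mol holds four in five; for a similar step of a class not counted here: add 4.5 kcal/mol to its electronic reaction energy; margin 1.1 kcal/mol. That margin comes from the classes counted, most of them cycloadditions, and holds less often outside them. Narrowed to this class (289 counted steps) the median correction is +2.9 kcal/mol and four in five fall between +2.7 kcal/mol and +3.1 kcal/mol; this step's own correction lies inside that range. For a further step of the class: add 2.9 kcal/mol to its electronic reaction energy to obtain the one with zero-point energy; margin 0.2 kcal/mol, as far as that range reaches from the median; the two margins come from how far the corrections scatter; the error of the level itself is in neither. Worked on this step, the rule by the count of molecules gives -23.0 kcal/mol; computed: -24.7 kcal/mol; 1.7 kcal/mol apart, outside the count's margin of 1.1 kcal/mol. By the class's median, -27.5 kcal/mol plus 2.9 kcal/mol, the estimate for this step is -24.6 kcal/mol: a gap of 0.1 kcal/mol to the computed -24.7 kcal/mol, inside the class's margin of 0.2 kcal/mol; of the two the class's rule lands nearer.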